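`C/[CH:5]=[CH:2]/[CH2:1][O:3]/[CH:6]=[CH:4]/N1CCCC1`

C4-C5 forms and O3-C1 breaks in the reaction as drawn, `C/[CH:5]=[CH:2]/[CH2:1][O:3]/[CH:6]=[CH:4]/N1CCCC1>>C[C@H:5]([CH:2]=[CH2:1])[C@H:4](N1CCCC1)[CH:6]=[O:3]`. The step drawn here, read from left to right, is a Claisen-type [3,3]-sigmatropic rearrangement of an allyl vinyl or allyl aryl ether, sulfide or amine. The reactant is an open-chain ether. O3 links two carbon chains: on one side C1, a methylene group bonded to C2; on the other C6, which carries one hydrogen. C2 is double-bonded to C5, and C5 carries a methyl group. C6 is double-bonded to C4, and C4 carries one hydrogen and the nitrogen of a five-membered pyrrolidine ring. Both double bonds are drawn trans. The product is an aldehyde. C6-O3 rises to a double bond: C6 is the aldehyde carbon. C4-C6 drops to a single bond. C2-C5 drops to a single bond, and C1-C2 rises to a double bond, giving a vinyl group on C5. C4 and C5 each bear a hydrogen and three different groups, and the product is drawn with a set configuration at both. Every barrier here is an electronic energy at B3LYP-D3(BJ)/def2-SVP; the structures are the gas-phase ones throughout, and a solvent model is laid on them in single-point calculations; the zero of every barrier is the reactant at its lowest located minimum. For this step a barrier of 20.0 kcal/mol in the gas phase stands beside one of 18.5 kcal/mol in a conductor-like polarizable continuum model of toluene: the change of medium shifts the barrier by -1.5 kcal/mol. Taking the 2,229 counted steps of the class together, the shift of the barrier has -0.6 kcal/mol as its median and -1.1 kcal/mol to -0.1 kcal/mol as the span of eight in ten; this step, itself counted, lies below that span. When a further step of the class is taken up, to get the barrier in the conductor-like model of toluene, take 0.6 kcal/mol off the one in the gas phase, plus or minus 0.5 kcal/mol (so far does the span reach from its median); such a margin leaves the continuum model's own error aside; with 0.5 kcal/mol of margin on 0.6 kcal/mol, eight cases of ten share the sign of the shift, while its size runs from -1.1 kcal/mol to -0.1 kcal/mol. This step's barrier by the rule is 20.0 kcal/mol less 0.6 kcal/mol, which is 19.4 kcal/mol; the barrier computed in the conductor-like model of toluene is 18.5 kcal/mol, so that 0.9 kcal/mol lies between the two, outside the margin; with nothing taken off the gap would be 1.5 kcal/mol.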